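How high is the barrier when this alkyne meets this azide, and how far apart are the reacting atoms at the saddle point?

Let us begin with the drawn structures, because everything else grows out of them: `c1cc(OC[C:2]#[CH:1])ccc1/C=C1/SC(=O)NC1=O.c1c([N:5]=[N+:8]=[N-:3])ccc(c1)OC>>c1c(OC)ccc(-[n:5]2[cH:1][c:2]([n:3][n:8]2)COc2ccc(/C=C3/SC(=O)NC3=O)cc2)c1`. On the left stands the substrate. Its terminal alkyne consists of C1, which bears the hydrogen, and C2, which is joined to the methylene group of an ether. The ether oxygen is bonded to a benzene ring, and the opposite position of that ring carries a carbon-carbon double bond to a five-membered ring holding sulfur, nitrogen and two carbonyl groups. Beside it stands the anisyl azide. N5 is bonded to its benzene ring, N8 is the middle nitrogen and N3 is the outer one, and a methoxy group stands opposite N5 on the ring. On the right, C1 is bonded to N5 and C2 to N3, so those atoms and N8 make up a new triazole ring. The bonds that form are C1-N5 and C2-N3. The reaction is a cycloaddition of an azide to a terminal alkyne that gives the 1,4-triazole.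

Before we look at any calculated value, follow a blind attempt. The forecaster was given the drawings, the changing bonds, the method and the questions, but no number. The forecaster reasoned that the methylene ether link would shield the alkyne from any electronic effect of the far ring system. It judged that the methoxy group would donate too little to change the character of the reaction. The forecaster argued that bending the linear azide and the alkyne would cost energy before bonding paid back. The forecaster concluded that this distortion would dominate the barrier. The forecaster pictured the two new bonds as only mildly unequal at the saddle point. It reasoned that C1 would be easy to reach because it carried only hydrogen, and that N5 would be the more nucleophilic end of the azide. It expected C1-N5 to be the shorter bond for those reasons. It expected C2-N3 to be the longer one since that bond had to reach the alkyne carbon bearing the chain.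

Now let us turn to the calculation, beginning with the height of the barrier. OrbMol v2 (a neural network potential) gave both geometries and energies. The potential approximates ωB97M-V with def2-TZVPD. A small network taught on like steps at the potential's target DFT level corrected geometries and energies alike. Gas-phase electronic energy is meant, counted from the partners' complex.

The two reactants face an activation barrier of 22.1 kcal/mol. The blind forecast of 23.0 kcal/mol for the barrier proved 0.9 kcal/mol too high. Only one starting arrangement and conformer of the partners was followed.

The step as a whole carries an energy of reaction of -70.7 kcal/mol from start to end of the path. In the product, the new ring has C1-N5 of length 1.35 Å in the path's last minimum and a C2-N3 distance of 1.36 Å at the end of the path.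

And the saddle point itself? GFN2-xTB yielded the Wiberg bond orders and the charges. The two forming bonds stand at a C1-N5 bond order of 0.25 at the transition state and a C2-N3 bond order of 0.26. Within the alkyne, the same structure has a C1-C2 bond order of 2.59. Within the azide, it has an N5-N8 bond order of 1.45 and an N8-N3 bond order of 2.08.

That leaves your question about distance. The optimised saddle point has C1-N5 at 2.12 Å. The guess of 2.12 Å for C1-N5 was right to the printed digit. For the remaining forming bond, the same structure has C2-N3 of length 2.15 Å at the saddle point. The guess of 2.20 Å for C2-N3 lay 0.05 Å too long.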